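Take this step: `CCN1CCC[C@@H]1CN1COc2cc[c:6]([I:4])cc2C1=O.[Cu:2]<-1([N:5]2C(=[O:3])CCC2)<-[NH:1](C)CC[NH]1C>>[Cu:2]<-1([N:5]2CCCC2=[O:3])(<-[NH:1](C)CC[NH]1C)([c:6]1ccc2OCN(C[C@@H]3N(CCC3)CC)C(c2c1)=O)[I:4]`. Start at the ethyl group on the pyrrolidine nitrogen, step through the ring carbon and its methylene to the lactam nitrogen, and go round the fused ring to the benzene ring, where C6 holds I4. The step is the cleavage of an aryl-halogen bond at a neutral copper complex, an oxidative addition. What sits on the metal? In the starting complex Cu2 holds dimethylethylenediamine and a deprotonated pyrrolidinone, and arrows in the drawing mark ligands that give both electrons of the bond. The neural network potential OrbMol v2 produced the structures and energies. Note that H1 sits on a nitrogen of the diamine and O3 on the ring carbon bonded to N5. The two molecules lie together as a single complex at the start, and at the start the aryl halide lies beside the complex and is not bound to Cu2, so the barrier holds its whole approach. As drawn, Cu2-C6 and Cu2-I4 form, and C6-I4 breaks. The complex was taken as a singlet throughout.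

The forecaster saw the drawing, the kind of step, the method and a note on the starting form, and no number. The forecaster saw in Cu2 an electron-rich copper centre, with the neutral chelating diamine around it and the anionic N5 pushing up its filled orbitals, the kind of metal able to attack a carbon-iodine bond, though the oxidised state remained costly and the chelate had to bend to admit the arene. The aryl iodide looked ordinary to the forecaster, with C6 para to the donating ring oxygen and meta to the mildly withdrawing carbonyl, influences that roughly cancelled. The distant amine arm was judged to add only some dispersion contact in the starting minimum, which slightly raised the barrier counted from it. Iodide being a soft, weak bond partner, the forecaster pictured a triangular saddle, with Cu2 already near its final distance from C6, I4 drawn towards the metal and C6-I4 well stretched. The gas phase offered no stabilisation to separating charge, and the forecaster therefore pictured a substantial barrier. The product was placed uphill as a shallow minimum, its new copper bonds failing to repay the lost carbon-iodine bond and the metal's oxidation.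

What did the calculation find? C6-I4 is 2.09 Å in the reactant form, 2.38 Å at the transition state and 2.86 Å in the product form, and for C6-I4 in the transition structure the guess was 2.42 Å, 0.04 Å too long. Where does the new carbon bond stand? Cu2-C6 is 2.07 Å at the saddle point and 1.91 Å in the product form, and for Cu2-C6 at the saddle point the forecast stood at 2.00 Å, 0.07 Å too short. And what of I4 on the metal? At the transition state Cu2-I4 is 2.55 Å, in the product form 2.48 Å. At the transition state Cu2-N5 is 2.00 Å, in the product form 1.96 Å. At the transition state the angle C6-Cu2-I4 is 61°, in the product form 80°, and the angle N5-Cu2-C6 is 98° at the saddle point and 87° in the product form. H1···O3 moves from 1.9 Å through 1.8 Å in the transition state to 1.7 Å. OrbMol v2 approximates ωB97M-V/def2-TZVPD; a small network trained at that level on like steps corrected its electronic energies. What does the step cost? Numbers mean gas-phase electronic energy, measured from the starting form. The climb is a 9.5 kcal/mol barrier. Just one starting conformer and arrangement of the partners was followed. For the barrier the forecast came to 25.0 kcal/mol, 15.5 kcal/mol too high. The step ends 6.3 kcal/mol above its start, and the forecast of 9.0 kcal/mol for the end minus the start ended up 2.7 kcal/mol too high. The product form then faces a barrier of 3.2 kcal/mol for the way back. At the end of this step one nitrogen of the chelating ligand is held only loosely by copper.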